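The step as drawn: `C[C:6](C)=[S+:7][O-:2].Brc1ccc([C:4]#[CH:3])cc1>>C[C:6]1(C)[S:7][O:2][CH:3]=[C:4]1c1ccc(Br)cc1`. The forecaster thought first of a three-atom component meeting a two-atom component. It reasoned that C6 and O2 would be the termini of the three-atom component, with S7 in the middle. It expected C3 and C4 to supply the other two atoms.

I name the step before going on. As drawn, from left to right, this step is a 1,3-dipolar cycloaddition of a sulfine (a thiocarbonyl oxide) to an alkyne. Partner A is `C[C:6](C)=[S+:7][O-:2]`, which bears O2, C6 and S7, and partner B is `[CH:3]#[C:4]c1ccc(Br)cc1`, which bears C3 and C4.

I read the drawing atom by atom. In partner A, C6 carries two methyl groups and is double-bonded to S7. S7 is bonded to O2. S7 has a formal positive charge and O2 a formal negative charge. In partner B, C3 is the terminal carbon with its hydrogen, and C4 bears the bromophenyl ring. The product holds a five-membered ring of C6, S7, O2, C3 and C4. Two bonds form: C6-C4 and O2-C3. C6-S7 drops to a single bond. C4-C3 is drawn triple on the left and double on the right. That is all the drawing gives me.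

Now I follow the forecaster's line, one step at a time. The forecaster reasoned that the alkyne would be a less willing reactant than an alkene. It thought that C3 and C4 would have to bend from linear to trigonal geometry on the way to the transition state. It expected that bending to raise the cost of distortion. The forecaster reasoned that C6-C4 would join the two most substituted atoms. It expected that bond to form somewhat behind O2-C3. The forecaster thought the oxygen end would be the more electron-rich, and it expected that end to lead the approach only mildly. It expected O2-C3 to be slightly shorter than C6-C4 at the transition state. It expected a barrier typical of a dipole adding to an activated alkyne, with some penalty at the substituted carbons. It guessed one value for that barrier and one length for each forming bond. It expected both bonds to be neither fully formed nor barely begun. The forecaster concluded that the transition state would sit centrally between reactants and product.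

Now I turn to the calculation and take one contact at a time. I start with the carbon-carbon contact. The optimised structure has C6-C4 at 2.49 Å at the transition state. The forecast of 2.35 Å for C6-C4 is 0.14 Å shorter than the calculated value and counts as a hit.

The carbon-oxygen contact is next. In the same structure I read O2-C3 at 1.89 Å. The forecast of 2.20 Å for O2-C3 is 0.31 Å longer than the calculated value.

I want the end point too. The closed ring has C6-C4 at 1.53 Å at the product end of the path and O2-C3 at 1.35 Å.

Next I ask how far each bond has come. I commit to one quantity for that question. By bond order is meant the Wiberg bond order in the IAO basis, by charge the IAO charge, at B3LYP-D3(BJ)/def2-SVP. The calculation gives a C6-C4 bond order of 0.24 at the transition state and an O2-C3 bond order of 0.44. The bonds that were already there carry a C6-S7 bond order of 1.34, a C4-C3 bond order of 2.37 and an S7-O2 bond order of 1.08. C6-C4 stands at 24% of its change in bond order, and O2-C3 stands at 40% of its change in bond order. On average the two forming bonds stand at 32% of their change in bond order. The blind forecast that the transition state would be central does not hold: the transition state is early.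

The motion through the saddle point is my next check. The computed structure has a single imaginary frequency of 468i cm-1. C6-C4 makes up 34% of the stretching of the two forming bonds in the imaginary mode, and O2-C3 makes up 66% of the stretching of the two forming bonds in the imaginary mode. The path runs in one stage.

Charge between the two molecules comes after that. Partner A has given up 0.06 e of charge at the transition state, and partner B has taken up 0.06 e of charge at the transition state.

Last come the energies. The level is ωB97M-V/def2-TZVP//B3LYP-D3(BJ)/def2-SVP in the gas phase and the energies are given in electronic energy, unless something else is named; a barrier is counted from the complex of the two partners. For the whole step I write down a reaction energy in electronic energy between the minima at the two ends of the path at ωB97M-V/def2-TZVP//B3LYP-D3(BJ)/def2-SVP in the gas phase that comes to -39.0 kcal/mol.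

Then I split the climb into its parts, one molecule at a time. The electronic distortion energy of partner B at B3LYP-D3(BJ)/def2-SVP in the gas phase, 10.5 kcal/mol, is smaller than that of partner A, 14.1 kcal/mol. The 14.1 kcal/mol of electronic energy to distort partner A, the 10.5 kcal/mol of electronic energy to distort partner B and the electronic interaction energy of -12.4 kcal/mol between them add up to the barrier of 12.2 kcal/mol in electronic energy above the separated molecules at B3LYP-D3(BJ)/def2-SVP in the gas phase.

That leaves the climb from the complex. In the calculation, the step has a barrier of 30.0 kcal/mol in electronic energy above the complex of the two partners at ωB97M-V/def2-TZVP//B3LYP-D3(BJ)/def2-SVP in the gas phase. The blind forecast of 22.0 kcal/mol for the barrier in electronic energy above the complex of the two partners at ωB97M-V/def2-TZVP//B3LYP-D3(BJ)/def2-SVP in the gas phase lies 8.0 kcal/mol under the calculated value.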